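`c1c(C2CC2)[cH:11][cH:5][cH:2][c:6]1[O:1][CH2:8][CH:4]=[CH2:9]`

Before any energy is worth quoting, what has to happen to the bonds? C2-C9 forms and O1-C8 breaks. That much is read straight from `c1c(C2CC2)[cH:11][cH:5][cH:2][c:6]1[O:1][CH2:8][CH:4]=[CH2:9]>>C1=C(C2CC2)[CH:11]=[CH:5][C@H:2]([CH2:9][CH:4]=[CH2:8])[C:6]1=[O:1]`. The reactant `[CH2:9]=[CH:4][CH2:8][O:1][c:6]1[cH:2][cH:5][cH:11]c(C2CC2)c1` is an allyl ether of a benzene ring that also carries a cyclopropyl group. In the product `[CH2:8]=[CH:4][CH2:9][C@H:2]1[CH:5]=[CH:11]C(C2CC2)=C[C:6]1=[O:1]` the allyl chain is attached to ring carbon C2 through its former terminal carbon C9. Around these two events the drawn bonds shift. C6-O1 rises to a double bond, and so does C8-C4. C4-C9 drops to a single bond, and the same is drawn for C2-C6.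

What does the arrangement of the reacting atoms look like at the top of the path? At the saddle point six of the eight labelled atoms form a ring, a chair, and a bond that changes lies outside that ring.

A sceptic asks next on what footing the energies stand, for a barrier means nothing until that is settled. Here energies are given in electronic energy at B3LYP-D3(BJ)/def2-SVP in the gas phase, unless something else is named, and a barrier is counted from the reactant at its lowest located minimum. The saddle point and the minima on both sides were optimised at B3LYP-D3(BJ)/def2-SVP; every other level is a single point on those geometries.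

How high is the barrier, and what does each of the other levels give for it? In the calculation, on the geometries optimised at B3LYP-D3(BJ)/def2-SVP, the saddle point's and those of the minima on both sides, the barrier in electronic energy above the reactant at its lowest located minimum in the gas phase comes to 34.1 kcal/mol at B3LYP-D3(BJ)/def2-SVP, 37.3 kcal/mol at B3LYP/def2-SVP, 41.0 kcal/mol at M06-2X/def2-TZVP and 35.2 kcal/mol at PBE0-D3(BJ)/def2-TZVP.

What of the reaction energy? At the level of the geometries the calculation finds a 9.2 kcal/mol reaction energy in electronic energy between the separate, relaxed molecules of the two sides at B3LYP-D3(BJ)/def2-SVP in the gas phase. The second level in the row has a 9.4 kcal/mol reaction energy in electronic energy between the separate, relaxed molecules of the two sides at B3LYP/def2-SVP//B3LYP-D3(BJ)/def2-SVP in the gas phase. The next level in the row yields an 11.1 kcal/mol reaction energy in electronic energy between the separate, relaxed molecules of the two sides at M06-2X/def2-TZVP//B3LYP-D3(BJ)/def2-SVP in the gas phase. The remaining one has an 8.1 kcal/mol reaction energy in electronic energy between the separate, relaxed molecules of the two sides at PBE0-D3(BJ)/def2-TZVP//B3LYP-D3(BJ)/def2-SVP in the gas phase.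

What does the dispersion term do to the barrier? As computed, at B3LYP-D3(BJ)/def2-SVP, in electronic energy, the D3(BJ) dispersion term lowers the barrier, counted from the reactant at its lowest located minimum, by 3.2 kcal/mol. How large are the shifts against the level of the geometries? For the one, in electronic energy in the gas phase, the change from B3LYP-D3(BJ)/def2-SVP to M06-2X/def2-TZVP//B3LYP-D3(BJ)/def2-SVP raises the barrier, counted from the reactant at its lowest located minimum, by 6.8 kcal/mol. For the other, in electronic energy in the gas phase, the change from B3LYP-D3(BJ)/def2-SVP to PBE0-D3(BJ)/def2-TZVP//B3LYP-D3(BJ)/def2-SVP raises the barrier, counted from the reactant at its lowest located minimum, by 1.1 kcal/mol.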